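In `C[CH:6]([CH3:9])[CH3:3].CC(N)(O)[CH:4]=[O:5]>>C[CH:6]=[CH2:9].CC(N)(O)[CH:4]([OH:5])[CH3:3]`, the bonds C4-C3 and O5-H9 must form and the bonds C6-C3 and C9-H9 must break. A carbon-carbon bond forms, a hydrogen-oxygen bond forms, a carbon-carbon bond breaks, a carbon-hydrogen bond breaks, a carbon-carbon single bond becomes a double bond and a carbon-oxygen double bond becomes a single bond: this step and the other members of its class, steps that start from two molecules, taken from a public data set and computed anew, share this pattern of bonds. Membership goes by the changing bonds and by which of them share an atom, not by what else the molecules bear; the largest member has 10 non-hydrogen atoms.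

What are the two molecules? The first is isobutane, `C[CH:6]([CH3:9])[CH3:3]`, whose central carbon C6 holds one hydrogen and three methyl groups. Two of those methyl groups are the reacting ones, C3 and C9, and H9 is one of the hydrogens on C9. The second molecule, `CC(N)(O)[CH:4]=[O:5]`, is an aldehyde. Its carbonyl carbon C4 bears one hydrogen and is joined to a carbon that carries a methyl group, an amino group and a hydroxyl group. O5 is the carbonyl oxygen.

Which atoms pass from one molecule to the other? Two of them do, and both start on isobutane. The methyl carbon C3 passes from C6 to C4, and H9 passes from C9 to O5.

What do the reacting atoms form at the saddle point? There they form a ring of six atoms, running C3, C4, O5, H9, C9, C6 and back to C3.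

What is new in the products? In `[CH2:9]=[CH:6]C`, which is propene, C6-C9 rises to a double bond, with C9 now a methylene end. In `[CH3:3][CH:4]([OH:5])C(C)(N)O`, C4-O5 drops to a single bond, and C4 now bears the methyl group C3 and a hydroxyl group made of O5 and the former H9.

Gas phase, electronic energies, barriers from the separated molecules; the geometries come from B3LYP-D3(BJ)/def2-SVP. +9.1 kcal/mol: by so much this step's barrier moves from B3LYP-D3(BJ)/def2-SVP, 89.5 kcal/mol, to ωB97M-V/def2-TZVP, 98.6 kcal/mol. That move has a median of +9.4 kcal/mol in its class (48 steps computed alike) and runs from +6.9 kcal/mol to +11.7 kcal/mol in eight of ten: this step lies inside that span. With the median of the class added, the barrier at B3LYP-D3(BJ)/def2-SVP met the one at ωB97M-V/def2-TZVP within 2.5 kcal/mol in eight of ten or more of the counted steps; the same sum and allowance serve for a next step computed alike. If nothing is added, this step's barrier at B3LYP-D3(BJ)/def2-SVP is 9.1 kcal/mol off the one at ωB97M-V/def2-TZVP; the class's median added gives a sum of 98.9 kcal/mol, 0.3 kcal/mol away: within the allowance. This step belongs to the 48 steps counted.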